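Let us start with what is on the board: `CC[N:8]=[N+:5]=[N-:6]` and `C[C:7]#[C:2]c1ccoc1`. In the azide, N8 carries the ethyl group, N5 in the middle carries the formal positive charge, and the terminal N6 carries the formal negative charge and no substituent. In the alkyne, C7 bears a methyl group and C2 bears a furan ring, a ring of five atoms with one oxygen in it. Two new nitrogen-carbon bonds have to form, and we can lay the alkyne against the azide in two ways.

Path 1 joins N8 to C7 and N6 to C2, as we draw it here: `CC[N:8]=[N+:5]=[N-:6].C[C:7]#[C:2]c1ccoc1>>CC[n:8]1[n:5][n:6][c:2](-c2ccoc2)[c:7]1C`. Its product is `CC[n:8]1[n:5][n:6][c:2](-c2ccoc2)[c:7]1C`, with the ethyl-bearing N8 next to the carbon that holds the methyl group. Path 2 swaps the partners, joining N8 to C2 and N6 to C7: `CC[N:8]=[N+:5]=[N-:6].C[C:7]#[C:2]c1ccoc1>>CC[n:8]1[n:5][n:6][c:7](C)[c:2]1-c1ccoc1`. Its product is `CC[n:8]1[n:5][n:6][c:7](C)[c:2]1-c1ccoc1`, where N8 stands next to the carbon that holds the furan ring. Both products contain a new ring of five atoms, three nitrogens and two carbons.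

What would one guess from these drawings? The forecaster reasoned that the furan ring would polarize the triple bond and make C2 receptive to the terminal nitrogen N6, mistaking N6 for the nucleophilic end, which in an azide is the substituted nitrogen, here N8. It thought that the methyl group on C7 would act mostly as a spectator. The forecaster judged that on path 2 the ethyl group would sit beside the furan ring and that this contact would already be felt at the transition state. On path 1 the ethyl group should meet only the small methyl group on C7, and that contact should be milder. The forecaster reasoned that both arguments would point the same way, and it expected that path 1 would have the lower barrier.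

Let us fix the convention: the setting, unless another is named: electronic energy, ωB97M-V/def2-TZVP//B3LYP-D3(BJ)/def2-SVP, the gas phase, with a barrier measured from the separated molecules. As to the two barriers, the blind forecast that path 1 would have the lower barrier does not hold: the barrier in electronic energy above the separated molecules at ωB97M-V/def2-TZVP//B3LYP-D3(BJ)/def2-SVP in the gas phase on path 1, 21.3 kcal/mol, and that on path 2, 20.4 kcal/mol, are about the same.

Now we walk each path to its transition state, where the reacting atoms form a ring of five atoms. We begin with the two forming bonds of the first orientation, and we write their distances next to each other: N8-C7 at the transition state of path 1, 2.20 Å, and N6-C2, 2.21 Å, are about the same. For how far each bond has come we use a second measure: bond orders are Wiberg bond orders in the IAO basis, at B3LYP-D3(BJ)/def2-SVP. On that measure, at the transition state of path 1, N6-C2 and N8-C7 are about equally far along.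

We turn to the other orientation, with the ethyl-bearing nitrogen at C2: N8-C2 at the transition state of path 2, 2.23 Å, is longer than N6-C7, 2.15 Å. Its two bonds get the same treatment: N6-C7 and N8-C2 are about equally far along at the transition state of path 2.

Next we lay the two saddle points over each other. The two paths are about the same in the mean share of their change in bond order that the two forming bonds have made and the synchronicity, all at the transition state. As to their place along the way from reactants to products, the transition state is early in both paths.

Past the saddle points lie the products. Path 1 comes to a reaction energy of -74.4 kcal/mol in electronic energy between the separate, relaxed molecules of the two sides at ωB97M-V/def2-TZVP//B3LYP-D3(BJ)/def2-SVP in the gas phase on path 1. Path 2 has a reaction energy of -73.4 kcal/mol in electronic energy between the separate, relaxed molecules of the two sides at ωB97M-V/def2-TZVP//B3LYP-D3(BJ)/def2-SVP in the gas phase on path 2.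

A second pair of barriers belongs on the board beside the first: the barrier in electronic energy above the separated molecules at B3LYP-D3(BJ)/def2-SVP in the gas phase on path 1, 15.8 kcal/mol, and that on path 2, 15.1 kcal/mol, are about the same.

Back to the pair we began with, and to the gap between them. The barrier in electronic energy above the separated molecules at ωB97M-V/def2-TZVP//B3LYP-D3(BJ)/def2-SVP in the gas phase of path 2 and that of path 1 lie 0.9 kcal/mol apart, which counts as about the same. Where does that leave the fork we drew at the start? Path 2 and path 1 lie too close to name a winner.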